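Which bonds have to be made and broken in `COc1cccc([C:9](=[CH2:2])/[CH:5]=[CH:7]\[CH3:8])c1>>COc1cccc(/[C:9]([CH3:2])=[CH:5]/[CH:7]=[CH2:8])c1`? H8-C2 has to form and H8-C8 has to break. As drawn, from left to right, this step is a [1,5]-sigmatropic hydrogen shift.

What is the reactant? It carries a benzene ring with a methoxy group, and one ring carbon stands between the carbon bearing that group and the ring carbon bonded to C9. C9 is the branching atom of a chain of five carbons: it holds the methylene carbon C2 by a double bond and C5 by a single bond. C5 is doubly bonded to C7, and C7 is singly bonded to C8, a methyl carbon that holds H8 and two other hydrogens. As drawn, C9 and C8 stand on the same side of the C5-C7 double bond.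

What sits at the two carbons that exchange H8? C2 bears two hydrogens and is bonded to C9. C8 bears three hydrogens and is bonded to C7. Neither carbon bears a heteroatom or the benzene ring, which stands on C9. C5 and C7 each hold one hydrogen.

Which carbon-carbon bonds change in the same step? C8-C7 rises to a double bond and C5-C9 rises to a double bond. C7-C5 drops to a single bond and C9-C2 drops to a single bond.

What is new in the product? C2 is now a methyl carbon holding the former H8, and C8 is a terminal methylene carbon with two hydrogens. As drawn, the benzene ring and C7 stand on opposite sides of the new C5-C9 double bond.

Both barriers are electronic energies in the gas phase, counted from the reactant at its lowest located minimum, on geometries from B3LYP-D3(BJ)/def2-SVP. 32.9 kcal/mol at B3LYP-D3(BJ)/def2-SVP, 37.1 kcal/mol at ωB97M-V/def2-TZVP: this step's barrier moves by +4.2 kcal/mol between the two. In its class, 502 steps computed alike, the same change comes to +3.3 kcal/mol in the median and to between +0.8 kcal/mol and +4.5 kcal/mol in eight of ten: this step lies inside that span. For a next step of this class computed alike: add the class's median to the barrier at B3LYP-D3(BJ)/def2-SVP and allow for 2.5 kcal/mol: so near the sum came to the barrier at ωB97M-V/def2-TZVP in eight of ten or more of these steps. Held against this step: the sum, 36.2 kcal/mol, lies 0.9 kcal/mol from the barrier at ωB97M-V/def2-TZVP, 37.1 kcal/mol: inside the allowance.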